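Let us begin at the reactant end of the path, where every bond still stands as drawn: `C[N-:3][N+:1]#[C:2]c1ccc(F)cc1.[CH2:9]=[O:7]>>C[N:3]1[N:1]=[C:2](c2ccc(F)cc2)[O:7][CH2:9]1`. The step drawn here, read from left to right, is a 1,3-dipolar cycloaddition of a nitrile imine to a carbonyl group.

Take the left-hand partner, `C[N-:3][N+:1]#[C:2]c1ccc(F)cc1`, and read it atom by atom with me. N3 carries a methyl group and a formal negative charge. N1, its neighbour, carries a formal positive charge. C2 is joined to N1 by a triple bond, and on its other side C2 carries a benzene ring with a fluorine atom opposite the point of attachment. The second partner, `[CH2:9]=[O:7]`, has two heavy atoms, O7 and C9, joined by a double bond.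

Now go to the other side of the arrow, `C[N:3]1[CH2:9][O:7][C:2](c2ccc(F)cc2)=[N:1]1`. Trace the ring you find there: N3, N1, C2, O7, C9, and back to N3. That is a ring of five atoms. So two new bonds have to form, C2-O7 and N3-C9. O7-C9 drops to a single bond. In the drawing, C2-N1 goes from a triple to a double bond. The methyl group stays on N3, the fluorinated ring stays on C2, and the formal charges on N3 and N1 are gone from the drawing.

You need two conventions from here on. Barriers are counted from the complex of the two partners; unless something else is named they are given in electronic energy, in the gas phase, at B3LYP-D3(BJ)/def2-SVP. Charges are IAO charges and bond orders are Wiberg bond orders in the IAO basis.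

Now walk the path toward the product end, with your eye on C2 and O7, and on N3 and C9. Where does the transition state lie? The transition state lies at 43% of the stretch of the path in which the bonds change. What do C2-O7 and N3-C9 look like at that point? At 43% of the stretch of the path in which the bonds change the electronic energy at B3LYP-D3(BJ)/def2-SVP in the gas phase is 5.8 kcal/mol above the complex of the two partners, with C2-O7 at 2.24 Å (bond order 0.18), N3-C9 at 2.09 Å (0.35).

How high is the barrier, then? In the calculation you meet a barrier in electronic energy above the complex of the two partners at B3LYP-D3(BJ)/def2-SVP in the gas phase that comes to 5.8 kcal/mol. Beside it stands a barrier in electronic energy above the complex of the two partners at ωB97M-V/def2-TZVP//B3LYP-D3(BJ)/def2-SVP in the gas phase that comes to 5.1 kcal/mol.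

How far have the bond changes come at the transition state? Judged by how far the bond changes have come at the transition state, 25% on average (under 40% early, over 60% late), the transition state is early; the per cent of the stretch says where it lies on the way, which is another measure. As for the shape of the path, the path runs in one stage.

Keep watching O7 and N3. What do C2-O7 and N3-C9 look like at the next point? At 74% of the stretch of the path in which the bonds change the electronic energy at B3LYP-D3(BJ)/def2-SVP in the gas phase is 9.8 kcal/mol below the complex of the two partners, with C2-O7 at 1.84 Å (bond order 0.62), N3-C9 at 1.72 Å (0.77).

Mind you, the point at 74% of that stretch is not the path's end: its energy stands 40.2 kcal/mol above the minimum at the product end of the path. The calculation gives a reaction energy of -50.0 kcal/mol in electronic energy between the minima at the two ends of the path at B3LYP-D3(BJ)/def2-SVP in the gas phase. On the same geometries the more reliable ωB97M-V/def2-TZVP gives this step a reaction energy of -59.0 kcal/mol.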